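How high is the barrier for `CN(C)C(=O)c1cc[c:4](-[c:1]2[n:8][o:2][c:9](=O)[o:6]2)cn1>>CN(C)C(=O)c1cc[c:4]([N:8]=[C:1]=[O:6])cn1.O=[C:9]=[O:2]`, and what does its transition state look like?

The forecaster pictured one concerted ring fragmentation on seeing the structures: C4 would walk from C1 onto N8 while the ring gave up carbon dioxide. The step drawn here, read from left to right, is a loss of carbon dioxide from a dioxazolone to an isocyanate (the Lossen type).

Look at what is drawn. The ring has five members: C1, N8, O2, C9 and O6. C1 carries the pyridine ring through C4, and that pyridine ring also bears the dimethylamide group. C4-N8 forms, while C4-C1, N8-O2 and C9-O6 break. The isocyanate keeps C1 between N8 and O6, and carbon dioxide takes C9 and O2.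

The forecaster reasoned that the weak N8-O2 bond would start the motion. It reasoned that the aryl group would then slide across as that bond stretched, and that C4-C1 should be well elongated at the transition state. The forecaster judged that C9-O6 would be the last bond to give way, since loss of carbon dioxide should run strongly downhill once the ring was open. That bond should still be fairly short, only modestly stretched from a normal ring bond.

For the barrier, the pyridine ring with its carbonyl would count as relatively electron poor. The forecaster thought the migration should therefore be somewhat slower than for a plain phenyl group. It argued that the thermodynamic push of losing carbon dioxide would keep the barrier in the range of thermally accessible rearrangements of this kind. The forecaster concluded that the transition state would be central, since breaking of C4-C1 should stand far along while the loss of carbon dioxide should trail.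

Now to the calculation, starting with the bond that C4 has to leave. The optimised structures have C4-C1 measuring 1.46 Å at the reactant end of the path and C4-C1 measuring 1.53 Å at the transition state. The forecast of 1.95 Å for C4-C1 was 0.42 Å too long.

Across the ring lies the carbon-oxygen bond that lets carbon dioxide go. Here the computed path has C9-O6 measuring 1.38 Å at the reactant end of the path and C9-O6 measuring 2.16 Å at the transition state. The forecast of 1.60 Å for C9-O6 was 0.56 Å too short.

The nitrogen-oxygen bond shows N8-O2 measuring 1.40 Å at the reactant end of the path and N8-O2 measuring 1.92 Å at the transition state. The new bond to the migrating carbon has C4-N8 measuring 2.15 Å and C4-N8 measuring 1.38 Å at the product end of the path.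

How far has each bond come? By bond order is meant the Wiberg bond order in the IAO basis, by charge the IAO charge, at B3LYP-D3(BJ)/def2-SVP. The saddle point carries an N8-O2 bond order of 0.36 at the transition state and a C9-O6 bond order of 0.18. Beside them stand a C4-N8 bond order of 0.16 and a C4-C1 bond order of 0.85. Also present are a C1-O6 bond order of 1.51 and an O2-C9 bond order of 1.67. In terms of progress, C4-N8 has covered 14% of the way to its product bond order, and C4-C1 has covered 21% of the way to its product bond order. On the ring side, N8-O2 has covered 64% of the way to its product bond order, and C9-O6 has covered 81% of the way to its product bond order. The forecaster's guess that C9-O6 would give way last, with the loss of carbon dioxide trailing the breaking of C4-C1, does not hold. On average the four forming and breaking bonds stand at 45% of their change in bond order. The blind forecast that the transition state would be central holds: this is a central transition state.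

What of the course of the path? The path has a single stage. As for the sequence, along the path N8-O2 changes before C4-C1, and along the path C9-O6 changes before C4-N8.

The ring oxygens also repay a look. One of them carries -0.30 e on O6 at the reactant end of the path and -0.47 e on O6 at the transition state. The other carries -0.21 e on O2 at the reactant end of the path and -0.29 e on O2 at the transition state.

Now the energies. Energies are given in electronic energy at ωB97M-V/def2-TZVP//B3LYP-D3(BJ)/def2-SVP in the gas phase, unless something else is named, and a barrier is counted from the reactant at its lowest located minimum. The step as a whole comes out with a reaction energy in electronic energy between the separate, relaxed molecules of the two sides at ωB97M-V/def2-TZVP//B3LYP-D3(BJ)/def2-SVP in the gas phase that comes to -39.0 kcal/mol.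

A surrounding medium is worth checking next. Going from the gas phase to the SMD (solvation model based on density) continuum model of acetonitrile at B3LYP-D3(BJ)/def2-SVP, in electronic energy, moves the barrier, counted from the reactant at its lowest located minimum, by 0.2 kcal/mol, which counts as about the same. Going from the gas phase to the SMD (solvation model based on density) continuum model of toluene at B3LYP-D3(BJ)/def2-SVP, in electronic energy, moves the barrier, counted from the reactant at its lowest located minimum, by 0.0 kcal/mol, which counts as about the same.

Turning to the height itself, the barrier in electronic energy above the reactant at its lowest located minimum in the gas phase, always with the saddle point and the minima on both sides as optimised at B3LYP-D3(BJ)/def2-SVP, comes to 42.4 kcal/mol at B3LYP-D3(BJ)/def2-SVP, 52.8 kcal/mol at M06-2X/6-31G(d), 49.7 kcal/mol at M06-2X/def2-TZVP, 47.1 kcal/mol at PBE0-D3(BJ)/def2-TZVP and 44.9 kcal/mol at ωB97M-V/def2-TZVP. The blind forecast of 33.0 kcal/mol for the barrier in electronic energy above the reactant at its lowest located minimum at ωB97M-V/def2-TZVP//B3LYP-D3(BJ)/def2-SVP in the gas phase was 11.9 kcal/mol too low.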